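`CN1C[C:8](=O)[CH:7]1O.C[NH:4]C`

Four atoms, C7, C8, N4 and H4, make up the ring in which the bonds change at the saddle point, and the step as drawn is `CN1C[C:8](=O)[CH:7]1O.C[NH:4]C>>CN(C[C:8](=O)[N:4](C)C)[CH2:7]O`. The class of this step gathers steps that start from two molecules, drawn from a public data set and recomputed at one level, in each of which, as here, a carbon-hydrogen bond forms, a carbon-nitrogen bond forms, a carbon-carbon bond breaks and a hydrogen-nitrogen bond breaks. The sorting looks at the changing bonds and at which of them share an atom, at nothing beyond in the molecules; the members hold up to 10 non-hydrogen atoms. One molecule is a ketone built on a four-membered ring of three carbons and one nitrogen. The ring nitrogen carries a methyl group. Going round from it, there is a methylene carbon, then the carbonyl carbon C8, then C7, which is bonded back to the nitrogen. C7 bears a hydroxyl group and one hydrogen, and the ring bond C7-C8 joins it to the carbonyl carbon. C8 bears no hydrogen: its neighbours are the carbonyl oxygen, the methylene carbon and C7. The other molecule is dimethylamine, in which N4 bears two methyl groups and H4, its one hydrogen. Four bonds change in this step: two form and two break. N4-H4 breaks and C7-H4 forms, which puts H4 on C7. N4-C8 forms and C7-C8 breaks, which puts N4 on the carbonyl carbon and parts C8 from C7. The product is an open chain. C8 is now the carbonyl carbon of a dimethylamide group, bonded to N4 and to the methylene carbon, and C7 is a new methylene carbon bearing the hydroxyl group and the nitrogen that stood in the ring. Measured from the separated molecules, the two barriers share one level, B3LYP-D3(BJ)/def2-SVP in the gas phase, which also gave geometries and harmonic frequencies; in this class two molecules meet at the saddle point. Vibrations keep half a quantum each even at absolute zero: the zero-point energy; its change on the way to the saddle point goes into the barrier. This step has an electronic barrier of 34.2 kcal/mol; with zero-point energy it stands at 33.8 kcal/mol: a correction of -0.4 kcal/mol. -1.9 kcal/mol is the median correction over 88 of the class's steps, and -2.9 kcal/mol to -0.5 kcal/mol holds four in five of them; the step told here lies over that range. The rule to carry over: electronic barrier less 1.9 kcal/mol gives the barrier with zero-point energy, within 1.4 kcal/mol for at least four in five counted steps. Here: 34.2 kcal/mol less 1.9 kcal/mol leaves 32.3 kcal/mol, against 33.8 kcal/mol computed: 1.5 kcal/mol apart, outside the margin.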